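How high is the barrier for `c1ccc(C[C@@H:8]([CH2:9][CH:7]=[CH2:2])[CH:4]=[CH2:5])cc1>>c1ccc(C/[CH:8]=[CH:4]\[CH2:5][CH2:2][CH:7]=[CH2:9])cc1`, and what does its transition state look like?

The forecaster reasoned that two pi bonds would have to reorganise while a strong sigma bond came apart in the same move, and that this would be the main cost of the barrier.

Let us look patiently at the structures behind that thought. In the reactant, C8 carries a hydrogen and three carbon arms: a benzyl group, a vinyl arm made of C4 and C5, and an allyl arm made of C9, C7 and C2. The double bonds of the reactant are C4-C5 and C2-C7. Now read the product against it. C9-C8 breaks and C2-C5 forms. C7-C9 rises to a double bond and C8-C4 rises to a double bond, while C2-C7 drops to a single bond and C4-C5 drops to a single bond. The benzyl group stays on C8. The atoms C2, C7, C9, C8, C4 and C5 are the reacting atoms, and at the transition state they form a ring of six atoms, in a boat form.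

The step drawn here, read from left to right, is a Cope rearrangement.

Back to the forecast. The forecaster reasoned that the boat would add a further penalty through eclipsing along its two central bonds and through an unfavourable contact between the two allyl fragments. The benzyl group on C8 should pay back part of that cost by stabilising partial radical or cationic character at C8 as C9-C8 lengthens. The forecaster thought that the group might also weaken that bond.

The same group shaped the forecast of the geometry. The forecaster reasoned that C9-C8 would be the longer of the two bonds because the benzyl group would favour its loosening. C2-C5 joins two unsubstituted terminal carbons, and the forecaster expected it to stay tighter. The forecaster concluded that the transition state would be central, with the bond orders roughly midway in their transfer.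

Now we can turn to the calculation, and to the energies before anything else. Here the level is ωB97M-V/def2-TZVP//B3LYP-D3(BJ)/def2-SVP in the gas phase, energies are told in electronic energy and a barrier is measured from the reactant at its lowest located minimum, save where something else is named. Across the whole step the calculation finds a reaction energy that comes to -0.2 kcal/mol in electronic energy between the reactant and the product, each at its lowest located minimum at ωB97M-V/def2-TZVP//B3LYP-D3(BJ)/def2-SVP in the gas phase. For the climb to the transition state, the computed answer is a barrier that comes to 48.5 kcal/mol in electronic energy above the reactant at its lowest located minimum at ωB97M-V/def2-TZVP//B3LYP-D3(BJ)/def2-SVP in the gas phase. The blind forecast of 38.5 kcal/mol for the barrier in electronic energy above the reactant at its lowest located minimum at ωB97M-V/def2-TZVP//B3LYP-D3(BJ)/def2-SVP in the gas phase was 10.0 kcal/mol too low.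

Next comes the geometry of the saddle point. The optimised structure has a single imaginary frequency of 481i cm-1. Of the stretching of the two forming and breaking bonds in the imaginary mode, C2-C5 makes up 52%. Along the path the bonds change in one stage.

Take the two drawn bonds one at a time. The bond that forms has a C2-C5 distance of 1.55 Å at the product end of the path and a C2-C5 distance of 2.26 Å at the transition state. The forecast of 2.17 Å for C2-C5 was 0.09 Å too short, which counts as a hit. The bond that breaks has a C9-C8 distance of 1.55 Å at the reactant end of the path and a C9-C8 distance of 2.26 Å at the transition state. The forecast of 2.26 Å for C9-C8 was exactly right, which counts as a hit. C2-C5 at the transition state, 2.26 Å, and C9-C8, 2.26 Å, are about the same.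

Distances are one measure, and electron counts are another. How far have the bonds come at this point? Charges are IAO charges and bond orders are Wiberg bond orders in the IAO basis, at B3LYP-D3(BJ)/def2-SVP. The calculation has a bond order of 0.37 for C2-C5 at the transition state and a bond order of 0.37 for C9-C8. The ring further shows a bond order of 1.48 for C7-C9 and a bond order of 1.44 for C8-C4. Beside these stand a bond order of 1.49 for C2-C7 and a bond order of 1.49 for C4-C5.

Put on a common scale, C2-C5 stands at 38% of its change in bond order, and C9-C8 stands at 61% of its change in bond order. At the transition state, C2-C5 is less advanced than C9-C8. On average the two forming and breaking bonds stand at 50% of their change in bond order at the transition state. The step has a synchronicity of 0.76 at the transition state. The blind forecast that the transition state would be central holds: this is a central transition state.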